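The forecaster could see the two structures, the bonds that change, the level and the medium, but could see no number of the calculation. The step as drawn is `Br[C:1]([CH:9]=[CH2:7])=[CH2:2].Clc1ccc(C[CH:5]=[O:4])cc1>>Clc1ccc(C[C@@H:5]2[CH2:7][CH:9]=[C:1](Br)[CH2:2][O:4]2)cc1`. As drawn, from left to right, this step is a hetero-Diels-Alder reaction of a diene with a heterodienophile. Partner A is `[CH2:7]=[CH:9][C:1](=[CH2:2])Br`, which bears C1, C2, C7 and C9, and partner B is `[O:4]=[CH:5]Cc1ccc(Cl)cc1`, which bears O4 and C5. Partner A carries bromine on C1, and partner B is an aldehyde whose carbonyl carbon C5 bears a benzyl group with chlorine on the ring. In the product, C7-C5 and C2-O4 are new bonds, and the ring they close holds six atoms, one of them O4. C9-C1 rises to a double bond, while C7-C9, C1-C2 and C5-O4 each drops to a single bond.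

The forecaster reasoned that an unactivated carbonyl group would be a reluctant partner for this diene. It expected the bromine on C1 to do little for the reactivity of the diene. The forecaster thought the cost of bringing two molecules together would raise the barrier further. On the geometry, the forecaster reasoned that the polarised carbonyl would make bond formation asynchronous. It took C7 for the nucleophilic terminus, probably mistakenly, since in this diene that is more likely C2, and it expected C7 to attack the electrophilic carbon C5 first. C7-C5 should therefore be the shorter bond at the transition state, and C2-O4 should lag, stretched further. It reasoned that the small radius of oxygen would limit that stretch. The forecaster judged that both bonds would still be beyond their final lengths and that the carbonyl would have lost much of its pi character. It concluded that the transition state would be central.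

How high is the climb? The setting, unless another is named: free energy (harmonic, 1 atm), M06-2X/def2-TZVP//B3LYP-D3(BJ)/def2-SVP, the gas phase, with a barrier measured from the separated molecules. In the calculation, on the geometries optimised at B3LYP-D3(BJ)/def2-SVP, the saddle point's and those of the minima on both sides, the barrier in free energy (harmonic, 1 atm) above the separated molecules in the gas phase comes to 33.8 kcal/mol at B3LYP-D3(BJ)/def2-SVP, 32.8 kcal/mol at B3LYP-D3(BJ)/6-31G(d), 37.1 kcal/mol at M06-2X/6-31G(d), 37.5 kcal/mol at ωB97X-D/def2-SVP and 41.1 kcal/mol at M06-2X/def2-TZVP. The blind forecast of 29.0 kcal/mol for the barrier in free energy (harmonic, 1 atm) above the separated molecules at M06-2X/def2-TZVP//B3LYP-D3(BJ)/def2-SVP in the gas phase turned out 12.1 kcal/mol too low. Across the whole step the calculation arrives at a reaction energy of -10.9 kcal/mol at M06-2X/def2-TZVP//B3LYP-D3(BJ)/def2-SVP in the gas phase, in free energy (harmonic, 1 atm), between the separate, relaxed molecules of the two sides.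

Now the path itself. The path runs in one stage. At the transition state the reacting atoms form a ring of six atoms, in an endo arrangement. The optimised saddle point has C7-C5 at 2.04 Å at the transition state, and the path ends with C7-C5 at 1.54 Å at the product end of the path. For this distance, the blind forecast of 2.12 Å for C7-C5 at the transition state turned out 0.08 Å too long, which counts as a hit. The bond to oxygen appears with C2-O4 at 2.04 Å, and the path ends with C2-O4 at 1.42 Å at the product end of the path. The blind forecast of 2.30 Å for C2-O4 at the transition state turned out 0.26 Å too long.

Between the frontier orbitals of the two molecules, the gap from the HOMO of partner A to the LUMO of partner B at B3LYP-D3(BJ)/def2-SVP, 5.8 eV, is larger than the gap from the HOMO of partner B to the LUMO of partner A at B3LYP-D3(BJ)/def2-SVP, 5.4 eV. By bond order is meant the Wiberg bond order in the IAO basis, by charge the IAO charge, at B3LYP-D3(BJ)/def2-SVP. In the computed structure, partner A has given up 0.19 e of charge at the transition state, and partner B has taken up 0.19 e of charge at the transition state. The two forming bonds carry a C7-C5 bond order of 0.47 at the transition state and a C2-O4 bond order of 0.36. Within the diene framework stand a C9-C1 bond order of 1.39, a C7-C9 bond order of 1.41 and a C1-C2 bond order of 1.46. The carbonyl group shows a C5-O4 bond order of 1.44. C7-C5 has made 48% of its change in bond order, and C2-O4 has made 37% of its change in bond order. On average the two forming bonds stand at 42% of their change in bond order. As to the position of the saddle point along the path, the blind forecast that the transition state would be central holds: the saddle point is central.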